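`C=[C:3](N)[C:1](=O)/[C:8](C)=[CH:9]\O`

Student: How high is the barrier for moving C3 from C1 over to C9 in this molecule, and what does the saddle point look like?

Let us begin with what the forecaster could see and what was hidden from it. It had the two drawn structures. The reactant is `C=[C:3](N)[C:1](=O)/[C:8](C)=[CH:9]\O`. The product is `C=[C:3](N)[CH:9](O)[C:8](C)=[C:1]=O`. It also had the list of bonds that change, and the question. It had no geometry and no energy from the calculation.

The drawings alone already say a good deal. C3 carries an amino group and a terminal methylene group. In the reactant it is bonded to the carbonyl carbon C1. C1 is bonded to C8, which carries a methyl group, and C8 is double-bonded to C9, which carries a hydroxyl group. In the product C3 sits on C9. The bond C1-C3 breaks and the bond C3-C9 forms. No hydrogen changes its place. C1-C8 rises to a double bond, and C8-C9 drops to a single bond. The reacting atoms C1, C8, C9 and C3 form a ring of four atoms at the transition state.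

Now the reasoning of the forecaster. The forecaster pictured C3 bridging C1 and C9 on its way across. It reasoned that a thermal shift of a carbon group across three carbons should be intrinsically difficult. The forecaster thought the amino group on C3 would help somewhat. The forecaster judged that the product should lie above the reactant in energy, since a conjugated system would be given up for a cumulated one. The forecaster concluded that the transition state should therefore be late. It expected both partial bonds to be strongly stretched, with C3-C9 expected to be the shorter of the two. The barrier was expected to be high.

We can now turn to the computed geometry, starting with the new bond. The optimised saddle point has C3-C9 measuring 1.93 Å at the transition state, against C3-C9 measuring 1.52 Å at the product end of the path. For this distance, the blind forecast of 2.10 Å for C3-C9 at the transition state is 0.17 Å longer than the calculated value. Next comes the bond that is given up. The calculation finds C1-C3 measuring 1.52 Å at the reactant end of the path and C1-C3 measuring 1.75 Å at the transition state. The forecast of 2.20 Å for C1-C3 is 0.45 Å longer than the calculated value. Set side by side, C3-C9 at the transition state, 1.93 Å, is longer than C1-C3, 1.75 Å. The blind forecast that C3-C9 would be the shorter of the two does not hold.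

How far have the bonds come at that point? A word on the measures is needed here: bond orders are Wiberg bond orders in the IAO basis and charges are IAO charges, at B3LYP-D3(BJ)/def2-SVP. On that footing, C3-C9 has covered 47% of the way to its product bond order at the transition state, and C1-C3 has covered 39% of the way to its product bond order. For the pair, the two forming and breaking bonds have made 43% of their change in bond order on average. The two bonds of the backbone appear with a C1-C8 bond order of 1.49 and a C8-C9 bond order of 1.04. The motion across the saddle point has a single imaginary frequency of 575i cm-1, and along the whole way the path has a single stage. As to where the saddle point stands along the path, the blind forecast that the transition state would be late does not hold: the transition state is central.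

That leaves your question about the height. The convention comes before any energy: what follows is electronic energy at M06-2X/def2-TZVP on geometries from B3LYP-D3(BJ)/def2-SVP in the gas phase wherever nothing else is named, with each barrier counted from the minimum at the reactant end of the path. Between the two ends the computation gives an 11.0 kcal/mol reaction energy in electronic energy between the minima at the two ends of the path at M06-2X/def2-TZVP//B3LYP-D3(BJ)/def2-SVP in the gas phase. The climb itself comes out as a barrier in electronic energy above the minimum at the reactant end of the path at M06-2X/def2-TZVP//B3LYP-D3(BJ)/def2-SVP in the gas phase that comes to 69.0 kcal/mol. On the height, then, the blind forecast of 40.0 kcal/mol for the barrier in electronic energy above the minimum at the reactant end of the path at M06-2X/def2-TZVP//B3LYP-D3(BJ)/def2-SVP in the gas phase lies 29.0 kcal/mol under the calculated value.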